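In `N[C:4](C/[C:8](N)=[C:7](/N)O)=[O:9]>>N[C:4]12C[C:8]1(N)[C:7](N)(O)[O:9]2` the bonds to be made are C4-C8 and C7-O9, while C7-C8 and C4-O9 each drop to a single bond. What changes in this step is this: a carbon-carbon bond forms, a carbon-oxygen bond forms, a carbon-carbon double bond becomes a single bond and a carbon-oxygen double bond becomes a single bond; the class of this step holds steps that start from one molecule, taken from a public data set and computed anew, that share one pattern of such changes with it. In the steps of one class the same bonds change and the same ones share an atom; the members have at most 9 non-hydrogen atoms.

The reactant is an open chain of four carbons, in which a methylene carbon links C4 to C8. C4 is the carbonyl carbon of a primary amide: it bears an amino group and the double-bonded O9, and its third neighbour is the methylene carbon. C8 bears an amino group and the methylene carbon, and is double-bonded to C7. C7, at the other end of the chain, bears an amino group and a hydroxyl group. O9 is bonded to C4 alone. In the product, `N[C:7]1(O)[O:9][C:4]2(N)C[C:8]12N`, a three-membered carbon ring of C4, C8 and the methylene carbon shares the new C4-C8 bond with a four-membered ring of C4, C8, C7 and O9. C4 now bears its amino group, O9, the methylene carbon and C8; C8 bears its amino group, the methylene carbon, C4 and C7; C7 bears its amino and hydroxyl groups, O9 and C8.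

Barriers from the minimum at the reactant end of the path, in electronic energy, in the gas phase, on geometries optimised at B3LYP-D3(BJ)/def2-SVP. 60.5 kcal/mol at B3LYP-D3(BJ)/def2-SVP, 56.8 kcal/mol at ωB97M-V/def2-TZVP: this step's barrier moves by -3.7 kcal/mol between the two. The 118 steps of its class computed alike show -2.7 kcal/mol in the median for that change, eight of ten between -4.7 kcal/mol and -1.2 kcal/mol: this step lies inside that span. What to allow for on a next step of this class computed alike: 2.0 kcal/mol around the barrier at B3LYP-D3(BJ)/def2-SVP with the class's median added, as in eight of ten or more of these steps. Taken as it is, this step's barrier at B3LYP-D3(BJ)/def2-SVP misses the one at ωB97M-V/def2-TZVP by 3.7 kcal/mol; the sum with the median, 57.8 kcal/mol, is 1.0 kcal/mol off, within the allowance. This step belongs to the 118 steps counted.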